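The forecaster pictured an internal redox on seeing `CC(C)(N)[C:3](=[O:4])[CH:5](O)[OH:1]` beside `CC(C)(N)[CH:3]([OH:4])[C:5](=[O:1])O`. The drawn structures show what has to move. H5 sits on C5, the carbon that carries two hydroxyl groups, and it ends on the ketone carbon C3. H1 sits on O1, one of those hydroxyl oxygens, and it ends on the ketone oxygen O4. The labelled reaction is `CC(C)(N)[C:3](=[O:4])[CH:5](O)[OH:1]>>CC(C)(N)[CH:3]([OH:4])[C:5](O)=[O:1]`. The reacting atoms C3, O4, H1, O1, C5 and H5 make up a ring of six atoms.

How high would the barrier be? The forecaster reasoned that a neutral shift of this kind, with no catalyst to steady the separating charge, should cost a good deal. It thought that the cyclic arrangement and the stability of the product would keep the cost from going higher still.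

Where would the saddle point lie? The forecaster expected a transition state that is central along the transfer of H5, with the new bond from C3 to H5 still somewhat stretched.

What would the proton do? The forecaster argued that O4 should become basic as H5 arrives, and that a proton hanging between two oxygens should cost little. It therefore expected H1 to have moved a good part of its way to O4 at the saddle point.

Now the calculated geometry, beginning with the hydrogen that travels between the two carbons. The bond it leaves starts from C5-H5 measuring 1.11 Å at the reactant end of the path, and the optimised saddle point has C5-H5 measuring 1.54 Å at the transition state. On the receiving side the same structure shows C3-H5 measuring 1.43 Å. On this distance, the forecast of 1.38 Å for C3-H5 came out 0.05 Å too short, which counts as a hit.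

The next question is where H1 stands between its two oxygens. Its old bond begins as O1-H1 measuring 0.98 Å at the reactant end of the path, and the saddle point keeps O1-H1 measuring 1.04 Å at the transition state. The contact to the ketone oxygen appears as O4-H1 measuring 1.62 Å. The forecast of 1.22 Å for O4-H1 came out 0.40 Å too short.

How far has each bond come in terms of bond order? A convention is needed here: bond orders are Wiberg bond orders in the IAO basis and charges are IAO charges, at B3LYP-D3(BJ)/def2-SVP. For the hydrogen between the carbons, C5-H5 has made 62% of its change in bond order at the transition state, and C3-H5 has made 46% of its change in bond order. For the hydrogen between the oxygens, O1-H1 has made 21% of its change in bond order, and O4-H1 has made 19% of its change in bond order. Over the whole set, on average the four forming and breaking bonds stand at 37% of their change in bond order. As to the place of the saddle point on the path, the blind forecast that the transition state would be central does not hold: this is an early transition state.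

What is the sequence of the two transfers? In the calculation the path runs in one stage. Within it, along the path C5-H5 changes before O1-H1, and along the path C3-H5 changes before O4-H1. The two bonds of the proton are linked: along the path O1-H1 and O4-H1 change together.

Do the charges move with the hydrogen? The ketone oxygen goes from O4 with a charge of -0.39 e at the reactant end of the path to O4 with a charge of -0.58 e at the transition state. The carbon that gives up H5 goes from C5 with a charge of 0.25 e at the reactant end of the path to C5 with a charge of 0.43 e at the transition state.

The remaining question is the energy. For what comes next, barriers are counted from the minimum at the reactant end of the path; unless something else is named they are given in electronic energy, in the gas phase, at ωB97M-V/def2-TZVP//B3LYP-D3(BJ)/def2-SVP. Between its two ends the path has a reaction energy of -17.9 kcal/mol in electronic energy between the minima at the two ends of the path at ωB97M-V/def2-TZVP//B3LYP-D3(BJ)/def2-SVP in the gas phase. The climb to the saddle point comes out as a 41.7 kcal/mol barrier in electronic energy above the minimum at the reactant end of the path at ωB97M-V/def2-TZVP//B3LYP-D3(BJ)/def2-SVP in the gas phase. The blind forecast of 28.0 kcal/mol for the barrier in electronic energy above the minimum at the reactant end of the path at ωB97M-V/def2-TZVP//B3LYP-D3(BJ)/def2-SVP in the gas phase came out 13.7 kcal/mol too low.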